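`C[C:4](C)=[N+:7](Cc1ccccc1)[BH3-:1]>>C[CH:4](C)[N:7](Cc1ccccc1)[BH2:1]`

`C[C:4](C)=[N+:7](c1c(F)c(F)c(F)c(F)c1F)[BH3-:1]>>C[CH:4](C)[N:7](c1c(F)c(F)c(F)c(F)c1F)[BH2:1]`

The two reactions shown share their class: either one, taken from left to right as drawn, is a hydride shift from boron to carbon in the Lewis adduct of a borane and an imine.

The single change between the two structures is the group on N7: a benzyl group in the benzyl member, a pentafluorophenyl group in the pentafluorophenyl member. On the left-hand side of each reaction stands the adduct, in which N7 carries a formal positive charge and B1 a formal negative charge. B1 bears three hydrogen atoms, H1 among them, and C4, which also bears two methyl groups, is joined to N7 by a double bond. On the right-hand side stands a molecule with no formal charges: B1 bears two hydrogen atoms, and C4 now bears the former H1, which makes it the central carbon of an isopropyl group on N7. In both members the right-hand side has H1-C4 as a new bond, B1-H1 is lost, and C4-N7 drops to a single bond. On each side the changed group sits directly on N7, an atom whose bond to C4 changes, and it stands next to C4 and B1. In the benzyl member a methylene carbon is bonded to N7 and carries the phenyl ring. In the pentafluorophenyl member a ring carbon is bonded to N7, and five fluorine atoms occupy the remaining ring carbons.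

A reaction energy is, for both members, the difference between the reactant and the product, each at its lowest located minimum, left-hand side subtracted from right-hand side; the reaction energies compared are electronic ones, for the gas phase; a difference of 1.0 kcal/mol or less is too close to call; above that, the lower reaction energy is the more negative or less positive one; the four numbers rest on the structures optimised at B3LYP-D3(BJ)/def2-SVP.

At M06-2X/def2-TZVP, -24.0 kcal/mol is computed as the reaction energy of the benzyl member, -28.5 kcal/mol as that of the pentafluorophenyl member; the pentafluorophenyl member's reaction energy is the lower of the two, by 4.5 kcal/mol.

The benzyl member's reaction energy at ωB97M-V/def2-TZVP amounts to -23.2 kcal/mol, the pentafluorophenyl member's to -27.0 kcal/mol; the two differ by 3.8 kcal/mol, with the pentafluorophenyl member the lower.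

Run the pentafluorophenyl member's reaction forwards and the benzyl member's backwards, on paper: the energy of that exchange is the pentafluorophenyl member's reaction energy less the benzyl member's.

On going from M06-2X/def2-TZVP to ωB97M-V/def2-TZVP the reaction energy of the benzyl member shifts by +0.8 kcal/mol, the one of the pentafluorophenyl member by +1.5 kcal/mol; the difference between the two changes by 0.7 kcal/mol, from -4.5 kcal/mol to -3.8 kcal/mol.

For this class the count runs over 130 pairs, which draw on 95 reactions: the median sizes are 0.6 kcal/mol for the shift of a reaction energy and 0.2 kcal/mol for the change of a difference; in eight pairs out of ten the change stays at 0.4 kcal/mol or less; 90 pairs can be ranked at M06-2X/def2-TZVP, and at ωB97M-V/def2-TZVP the ranking is unchanged in 83, reversed in none and lost, as too close, in 7; this pair is one of the pairs counted for the class.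

Looking ahead to the next pair of this class, the difference at ωB97M-V/def2-TZVP can be put equal to the one at M06-2X/def2-TZVP, a rule that is off by 0.4 kcal/mol or less eight times out of ten; the ranking is kept in 83 of 90 ranked pairs; a difference changes by 0.2 kcal/mol in the median, a reaction energy on its own shifts by 0.6 kcal/mol: at least twice as much; agreement between the two settings is counted; the accuracy of either level is a separate matter.

Held against that rule, this pair's difference changes by 0.7 kcal/mol, outside the rule's 0.4 kcal/mol; and the pentafluorophenyl member keeps the lower reaction energy from M06-2X/def2-TZVP to ωB97M-V/def2-TZVP.

How often such an estimate holds was counted on some computed cases of the class; for further cases it may hold less often.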